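In `CS[C:6](=[S:9])[O:2][C:7](C)(C(=O)N(C)C)[CH3:5]>>CS[C:6]([SH:9])=[O:2].CN(C)C(=O)[C:7](C)=[CH2:5]`, the bond to be made is H5-S9, and the bonds to be broken are H5-C5 and C7-O2. The step drawn here, read from left to right, is a Chugaev elimination. The reactant `CS[C:6](=[S:9])[O:2][C:7](C)([CH3:5])C(=O)N(C)C` carries at C6 the thione sulfur S9, a methylsulfanyl group and O2, and O2 joins C6 to C7. C7 bears no hydrogen: its four substituents are O2, the methyl carbon C5, a second methyl group and the carbonyl carbon of a dimethylamide group. H5 is one of the three hydrogens on C5. At the saddle point the reacting atoms form a ring of six atoms. In the product `CS[C:6](=[O:2])[SH:9]`, O2-C6 rises to a double bond, C6-S9 drops to a single bond and S9 bears the former H5. In the product `[CH2:5]=[C:7](C)C(=O)N(C)C`, C5-C7 rises to a double bond, and C5 is a terminal methylene carbon. Barriers from the reactant at its lowest located minimum, in electronic energy, in the gas phase, on geometries optimised at B3LYP-D3(BJ)/def2-SVP. From M06-2X/def2-TZVP to ωB97M-V/def2-TZVP this step's barrier goes from 37.3 kcal/mol to 35.6 kcal/mol: by -1.7 kcal/mol. The median move among 224 steps of its class computed alike is -1.6 kcal/mol; eight of ten moves range from -2.0 kcal/mol to -1.1 kcal/mol: this step lies inside that span. For a next step of this class computed alike, add the class's median to its barrier at M06-2X/def2-TZVP and allow 0.5 kcal/mol either way for the barrier at ωB97M-V/def2-TZVP: the sum lay that near in eight of ten or more of the steps counted. Left as it stands, this step's 37.3 kcal/mol at M06-2X/def2-TZVP lies 1.7 kcal/mol from its barrier at ωB97M-V/def2-TZVP; once the median is added the distance is 0.1 kcal/mol (the sum: 35.7 kcal/mol): within the allowance. The 224 steps counted include this step.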